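How high is the barrier for this ring to move? I turn to the drawing.

`CC(C)=CCc1cc(C(=O)Nc2cc3ccc([O:2][C@@H:9]4[C@H:3]([OH:6])[C@H:4]([OH:1])[CH2:8][CH2:7][O:5]4)c(C)c3oc2=O)ccc1O`

I read the moving part off it. The ring holds C9, C3, C4, C8, C7 and O5. O5 bonds C9 and C7. C9 carries O2, and O2 leads out to the coumarin. C3 carries hydroxyl O6. C4 carries hydroxyl O1. C8 and C7 are bare methylenes. The amide and the prenyl phenol sit at the far end. The step is a tetrahydropyran ring leaving its chair. The chair is the one in which O2 on C9 is equatorial, O6 on C3 is axial and O1 on C4 is equatorial. Energies and coordinates were obtained with a neural network potential, OrbMol v2. I take the blind forecast first, made from the drawing and the motion alone.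

The forecaster saw a tetrahydropyran with few substituents and bare methylenes at C8 and C7, and took the opening motion to resemble that of the parent ring. The barrier was pictured as the cost of forcing torsions through eclipsing at a crest shaped like a half-chair, and O5 was thought to help a little, its bonds carrying no hydrogens and being cheap to turn about, which put the estimate slightly below that of a plain carbocycle of the same ring size. The substituents were taken as mild adjustments. Aryloxy O2 gave up the axial-like position such an oxygen tends to favour, and the forecaster thought the twisting ring would recover part of that stabilisation while O6 shed its contacts with ring hydrogens. Against this stood the gauche arrangements of O6 with O1 and with O2, which allowed weak hydrogen bonds that were thought largely to survive the motion, with some strain left and the aryl ether torsion perhaps adjusting. The coumarin, amide and prenyl groups were dismissed as distant spectators. The forecaster therefore placed the end of the step somewhat nearer the start than in the carbocycle.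

Now I set that thinking against the calculation. A chair lies at the start and a twist-boat at the end. The potential approximates ωB97M-V with def2-TZVPD. I begin the energy count at the chair. Barriers start from the starting minimum, as gas-phase electronic energy. The path passes a saddle point 7.4 kcal/mol above the start. The path was followed from one initial conformer. For the barrier the forecast came to 9.8 kcal/mol, 2.4 kcal/mol too high. Now I look at the end of the path. The second minimum sits 2.5 kcal/mol above the first. I also read 4.9 kcal/mol for the reverse step. The forecast of 4.0 kcal/mol for end minus start proved 1.5 kcal/mol too high. I turn to the shape of the ring along the path. At the top the total pucker of the ring comes to 0.55 Å; it is 0.56 Å in the chair and 0.74 Å in the twist-boat. I hold on to a caution about my zero. A chair with an axial group need not be the lower of the ring's two chairs. The inverted chair lies beyond this step and was not calculated.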